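On seeing `Fc1cccc([N:9]=[N+:2]=[N-:7])c1.O=C1OC(=O)[CH:3]=[CH:8]1>>O=C1OC(=O)[C@@H:3]2[N:7]=[N:2][N:9](c3cccc(F)c3)[C@H:8]12`, the forecaster thought that the three nitrogens N9, N2 and N7 would add across the double bond between C3 and C8 and close a five-membered ring. The step drawn here, read from left to right, is a 1,3-dipolar cycloaddition of an azide to an alkene. Partner A is `[N-:7]=[N+:2]=[N:9]c1cccc(F)c1`, which bears N2, N7 and N9, and partner B is `O=C1[CH:8]=[CH:3]C(=O)O1`, which bears C3 and C8.

Before any energy, what can be read from the drawing alone? N9 carries the aryl ring with its fluorine, N7 is the bare end of the nitrogen chain, and N2 stands in the middle. C3 and C8 are neighbours in a five-membered anhydride ring, and each is bonded to a carbonyl carbon. Two new bonds form, N9-C8 and N7-C3. C8-C3 drops to a single bond, and so does N9-N2. That much is certain from the structures. What has to be known beyond it is how long the two forming bonds are at the transition state, where that transition state lies on the path, and how high the step stands.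

The forecaster judged the alkene strongly electron poor because of its two carbonyl groups. It reasoned that this and the rigid cis-locked ring would keep the barrier down. The forecaster argued that the aryl group would keep N9 back and that the bare N7 would move in ahead of it. N7-C3 should then be clearly shorter than N9-C8 at the transition state. The forecaster expected that transition state to be central, between early and late.

Each of these claims can be checked, and the lengths come up for that now. Take the bond to the nitrogen with the aryl group. The optimised transition state has an N9-C8 distance of 2.05 Å at the transition state. The forecast of 2.32 Å for N9-C8 was 0.27 Å too long. The next to examine is the other forming bond, at the bare end of the chain. In the calculation the same structure has an N7-C3 distance of 2.07 Å. The forecast of 2.12 Å for N7-C3 was 0.05 Å too long, which counts as a hit. Set side by side, N9-C8 at the transition state, 2.05 Å, and N7-C3, 2.07 Å, are about the same. How much distance is left to cover? The product end of the path has an N9-C8 distance of 1.46 Å at the product end of the path and an N7-C3 distance of 1.49 Å.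

A distance is only a proxy for bonding, and the electrons have to be asked as well. For that, charges are IAO charges and bond orders are Wiberg bond orders in the IAO basis, at B3LYP-D3(BJ)/def2-SVP. At the transition state the two new contacts show a bond order of 0.38 for N9-C8 at the transition state and a bond order of 0.40 for N7-C3. What of the bonds within the partners? At the transition state they carry a bond order of 1.39 for N9-N2, a bond order of 1.40 for C8-C3 and a bond order of 2.09 for N7-N2. How far along the road are the forming bonds? N9-C8 has made 40% of its change in bond order, and N7-C3 has made 41% of its change in bond order. At the transition state, N7-C3 and N9-C8 are about equally far along. Where does that place the transition state on the path? The two forming bonds have made 40% of their change in bond order on average at the transition state. The blind forecast that the transition state would be central holds: the transition state is central. Does the pair part company anywhere along the way? Along the path N7-C3 and N9-C8 change together, and the path has a single stage.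

Now the energies. What follows is electronic energy at M06-2X/def2-TZVP on geometries from B3LYP-D3(BJ)/def2-SVP in the gas phase, with each barrier counted from the complex of the two partners, wherever nothing else is named. Which pair of frontier orbitals stands closer in energy? The gap from the HOMO of partner A to the LUMO of partner B at B3LYP-D3(BJ)/def2-SVP, 3.2 eV, is smaller than the gap from the HOMO of partner B to the LUMO of partner A at B3LYP-D3(BJ)/def2-SVP, 7.0 eV. And how much charge has moved by the transition state? Partner A has given up 0.07 e of charge at the transition state, and partner B has taken up 0.07 e of charge at the transition state. What does it cost to bring each partner into its transition-state shape? The electronic distortion energy of partner A at B3LYP-D3(BJ)/def2-SVP in the gas phase, 23.3 kcal/mol, is larger than that of partner B, 9.1 kcal/mol. How does that bill connect to the height of the step? The 23.3 kcal/mol of electronic energy to distort partner A, the 9.1 kcal/mol of electronic energy to distort partner B and the electronic interaction energy of -21.6 kcal/mol between them add up to the barrier of 10.8 kcal/mol in electronic energy above the separated molecules at B3LYP-D3(BJ)/def2-SVP in the gas phase. The same structures also yield a 17.8 kcal/mol barrier at B3LYP-D3(BJ)/def2-SVP in the gas phase, in electronic energy, above the complex of the two partners. The depth of the complex is no sharp number here: in a double-zeta basis close partners borrow each other's basis functions, and that lowers both the complex and the transition state by a few kcal/mol against the separated molecules. Does a surrounding medium change the figure from the separated molecules? At B3LYP-D3(BJ)/def2-SVP, in electronic energy, the SMD (solvation model based on density) continuum model of acetonitrile in place of the gas phase moves the barrier, counted from the separated molecules, by 0.3 kcal/mol: the two values count as about the same. For the whole step the calculation gives a reaction energy of -16.3 kcal/mol at M06-2X/def2-TZVP//B3LYP-D3(BJ)/def2-SVP in the gas phase, in electronic energy, between the minima at the two ends of the path.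

The last question is the height itself, and a sceptic asks it of more than one method. One method returns a 17.8 kcal/mol barrier at B3LYP/6-31G(d)//B3LYP-D3(BJ)/def2-SVP in the gas phase, in electronic energy, above the complex of the two partners. Another has a 20.5 kcal/mol barrier at ωB97X-D/def2-SVP//B3LYP-D3(BJ)/def2-SVP in the gas phase, in electronic energy, above the complex of the two partners. A third comes to a 21.6 kcal/mol barrier at ωB97X-D/6-311+G(d,p)//B3LYP-D3(BJ)/def2-SVP in the gas phase, in electronic energy, above the complex of the two partners. The step finally stands at a 23.8 kcal/mol barrier at M06-2X/def2-TZVP//B3LYP-D3(BJ)/def2-SVP in the gas phase, in electronic energy, above the complex of the two partners. The blind forecast of 16.5 kcal/mol for the barrier in electronic energy above the complex of the two partners at M06-2X/def2-TZVP//B3LYP-D3(BJ)/def2-SVP in the gas phase was 7.3 kcal/mol too low.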